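Let us start with the bonds in this reaction: `COC(OC)[C:2]#[N+:4][CH-:3]/[C:7](C1CC1)=[N:5]/C>>COC(OC)[c:2]1[n:5](C)[c:7](C2CC2)[cH:3][n:4]1`. We have one bond to make, C2-N5, and the drawing marks none as broken. Look at the left side. C2 carries the dimethoxymethyl group and is triply bonded to N4, which bears a formal plus charge. C3 bears a hydrogen and a formal minus charge. C7 carries the cyclopropyl group and is doubly bonded to N5, which bears the methyl group. Now the right side. The ring of the drawn product has five members, and the formal charges are gone. In the drawing, C7-N5 drops to a single bond and C3-C7 rises to a double bond, while C2-N4 goes from a triple bond to a double bond.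

As drawn, from left to right, this step is a ring closure of a C-imidoyl nitrile ylide to an imidazole.

So how high is the saddle point between these two structures? And is there one number to write on the board, or does it move when we change the kind of energy, the level of theory or the medium?

Unless something else is named, an energy here is an electronic energy at ωB97M-V/def2-TZVP on geometries from B3LYP-D3(BJ)/def2-SVP in the gas phase and a barrier is counted from the reactant at its lowest located minimum. For the bare electronic energy, the calculation gives a barrier of 2.8 kcal/mol at ωB97M-V/def2-TZVP//B3LYP-D3(BJ)/def2-SVP in the gas phase, in electronic energy, above the reactant at its lowest located minimum.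

Now we walk through the kinds of energy, keeping the same saddle point and the same minima. Zero-point energy is the vibrational energy that a molecule keeps even in its lowest vibrational state. With that term included, we write a barrier of 2.5 kcal/mol at ωB97M-V/def2-TZVP//B3LYP-D3(BJ)/def2-SVP in the gas phase, in electronic energy with zero-point energy, above the reactant at its lowest located minimum. Enthalpy is the next column on the board, and it holds a barrier of 2.1 kcal/mol at ωB97M-V/def2-TZVP//B3LYP-D3(BJ)/def2-SVP in the gas phase, in enthalpy, above the reactant at its lowest located minimum. The free energy column opens with a barrier of 3.4 kcal/mol at ωB97M-V/def2-TZVP//B3LYP-D3(BJ)/def2-SVP in the gas phase, in free energy (harmonic, 1 atm), above the reactant at its lowest located minimum. Treating the low modes differently, we have a barrier of 3.1 kcal/mol at ωB97M-V/def2-TZVP//B3LYP-D3(BJ)/def2-SVP in the gas phase, in free energy (low modes after Grimme, 1 atm), above the reactant at its lowest located minimum. Then we turn to the standard state, and the harmonic column reads as a barrier of 3.4 kcal/mol at ωB97M-V/def2-TZVP//B3LYP-D3(BJ)/def2-SVP in the gas phase, in free energy (harmonic, 1 M), above the reactant at its lowest located minimum. With the low modes treated after Grimme, our entry is a barrier of 3.1 kcal/mol at ωB97M-V/def2-TZVP//B3LYP-D3(BJ)/def2-SVP in the gas phase, in free energy (low modes after Grimme, 1 M), above the reactant at its lowest located minimum.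

Next we leave the geometries alone and change the level of theory. With the saddle point and the minima on both sides kept as optimised at B3LYP-D3(BJ)/def2-SVP, the barrier in electronic energy above the reactant at its lowest located minimum in the gas phase comes to 3.4 kcal/mol at B3LYP-D3(BJ)/def2-SVP, 4.1 kcal/mol at B3LYP/6-31G(d), 3.4 kcal/mol at PBE0-D3(BJ)/def2-SVP, 3.4 kcal/mol at ωB97X-D/def2-TZVP and 2.8 kcal/mol at ωB97M-V/def2-TZVP. We can also set each one against the level of the geometries. With B3LYP-D3(BJ)/def2-SVP as the reference, B3LYP/6-31G(d)//B3LYP-D3(BJ)/def2-SVP moves the barrier, counted from the reactant at its lowest located minimum, by no more than 0.7 kcal/mol, in electronic energy in the gas phase: the two values count as about the same. Next on our list, from B3LYP-D3(BJ)/def2-SVP to PBE0-D3(BJ)/def2-SVP//B3LYP-D3(BJ)/def2-SVP the barrier, counted from the reactant at its lowest located minimum, moves by 0.0 kcal/mol: the two values count as about the same; both barriers are in electronic energy in the gas phase. And for the remaining pair, from B3LYP-D3(BJ)/def2-SVP to ωB97X-D/def2-TZVP//B3LYP-D3(BJ)/def2-SVP the barrier, counted from the reactant at its lowest located minimum, moves by 0.0 kcal/mol: the two values count as about the same; both barriers are in electronic energy in the gas phase.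

Last comes the medium, where we replace the empty surroundings with a continuum. Taking one solvent, at B3LYP-D3(BJ)/def2-SVP, in electronic energy, a conductor-like polarizable continuum model of toluene in place of the gas phase moves the barrier, counted from the reactant at its lowest located minimum, by 0.2 kcal/mol: the two values count as about the same. Switching the model for that solvent, at B3LYP-D3(BJ)/def2-SVP, in electronic energy, the SMD (solvation model based on density) continuum model of toluene in place of the gas phase moves the barrier, counted from the reactant at its lowest located minimum, by 0.4 kcal/mol: the two values count as about the same. Now the other solvent, where at B3LYP-D3(BJ)/def2-SVP, in electronic energy, a conductor-like polarizable continuum model of acetonitrile in place of the gas phase moves the barrier, counted from the reactant at its lowest located minimum, by 0.4 kcal/mol: the two values count as about the same. With its second model, at B3LYP-D3(BJ)/def2-SVP, in electronic energy, the SMD (solvation model based on density) continuum model of acetonitrile in place of the gas phase moves the barrier, counted from the reactant at its lowest located minimum, by 0.5 kcal/mol: the two values count as about the same.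

That leaves the far end of the path. The step shows a reaction energy of -62.8 kcal/mol at B3LYP-D3(BJ)/def2-SVP in the gas phase, in electronic energy, between the minima at the two ends of the path. It ends with a reaction energy of -68.9 kcal/mol at ωB97M-V/def2-TZVP//B3LYP-D3(BJ)/def2-SVP in the gas phase, in electronic energy, between the minima at the two ends of the path.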